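Look at the drawing with me: `F[C:7]F.CC[CH:3]=[C:8](C)C>>CC[C@H:3]1[C:7](F)(F)[C:8]1(C)C`. What sits on the reacting atoms? C7 carries two fluorine atoms and nothing else. C3 carries one hydrogen and an ethyl group, and C8 carries two methyl groups, so the two ends of the double bond are differently substituted. Partner A is `F[C:7]F`, which bears C7, and partner B is `CC[CH:3]=[C:8](C)C`, which bears C3 and C8. The step drawn here, read from left to right, is an addition of a singlet carbene to an alkene (cyclopropanation).

Now ask what must change. Two bonds form, C7-C3 and C7-C8, and C3-C8 drops to a single bond. The product as drawn has a three-membered ring. That leaves you with open questions. How far have the two new bonds come at the transition state? Which partner gives electrons to which? What does it cost to bend each partner into shape? How high is the barrier, and where does the step end?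

By bond order is meant the Wiberg bond order in the IAO basis, by charge the IAO charge, at B3LYP-D3(BJ)/def2-SVP. Take the geometry of the saddle point: the optimised structure has 1.99 Å for C7-C3 and 2.54 Å for C7-C8 at the transition state. And the bond orders there? You find a C7-C3 bond order of 0.44 and a C7-C8 bond order of 0.31. What about the bond between the two alkene carbons? It shows a C3-C8 bond order of 1.45. How far along the path is that? On average the two forming bonds stand at 35% of their change in bond order. This is an early transition state, and along the path the bonds change in one stage.

Which way do electrons go? Compare the frontier orbitals: the gap from the HOMO of partner B to the LUMO of partner A at B3LYP-D3(BJ)/def2-SVP, 4.0 eV, is smaller than the gap from the HOMO of partner A to the LUMO of partner B at B3LYP-D3(BJ)/def2-SVP, 8.8 eV. In the calculation, partner A has taken up 0.21 e of charge at the transition state, and partner B has given up 0.21 e of charge at the transition state.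

Now to the energies. Unless something else is named, an energy here is a free energy (low modes after Grimme, 1 atm) at ωB97M-V/def2-TZVP on geometries from B3LYP-D3(BJ)/def2-SVP in the gas phase and a barrier is counted from the complex of the two partners. What does the bending cost? The electronic distortion energy of partner A at B3LYP-D3(BJ)/def2-SVP in the gas phase, 1.7 kcal/mol, is smaller than that of partner B, 7.0 kcal/mol. And between the bent partners? The calculation has an electronic interaction energy of -11.6 kcal/mol between the two distorted partners at the transition state at B3LYP-D3(BJ)/def2-SVP in the gas phase.

How high, then, is the climb? This step has a barrier of 10.0 kcal/mol above the complex of the two partners, in free energy (low modes after Grimme, 1 atm) at ωB97M-V/def2-TZVP//B3LYP-D3(BJ)/def2-SVP in the gas phase. And where does it end? At the end of the step stands a reaction energy that comes to -42.1 kcal/mol between the minima at the two ends of the path, in free energy (low modes after Grimme, 1 atm) at ωB97M-V/def2-TZVP//B3LYP-D3(BJ)/def2-SVP in the gas phase.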